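`[CH3:7][OH:6].CC(C)C[C:5](C(F)(F)F)=[O:9]`

H7-C5 and H6-O9 have to form, H7-C7 and O6-H6 have to break: two bonds made, two lost, in `[CH3:7][OH:6].CC(C)C[C:5](C(F)(F)F)=[O:9]>>[CH2:7]=[O:6].CC(C)C[C@@H:5](C(F)(F)F)[OH:9]`. I take the partners one at a time. The alcohol is `[CH3:7][OH:6]`. C7 carries three hydrogens, and H7 is the one that leaves. O6 is joined to C7 and carries H6. The carbonyl partner is `CC(C)C[C:5](=[O:9])C(F)(F)F`. C5 is double-bonded to O9. C5 also bears the trifluoromethyl group and a methylene carbon that leads on to a branched end. C5 holds no hydrogen here, and neither does O9.

Now I map the hydrogens. H7 moves from C7 to C5. H6 moves from O6 to O9. So carbon passes a hydrogen to carbon, and oxygen passes a hydrogen to oxygen. I commit to that map.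

On the right I read `[CH2:7]=[O:6]` and `CC(C)C[C@H:5]([OH:9])C(F)(F)F`. C7-O6 rises to a double bond. C5-O9 drops to a single bond. C5 now has four neighbours, with the former H7 among them, and O9 carries the former H6.

As drawn, from left to right, this step is an uncatalysed transfer of two hydrogens from an alcohol to a carbonyl group.

I fix my terms now: barriers are counted from the complex of the two partners; unless something else is named they are given in electronic energy, in the gas phase, at B3LYP-D3(BJ)/def2-SVP. Also, by bond order is meant the Wiberg bond order in the IAO basis. The path runs in one stage.

I start with H7 on C7 and H6 on O6, and with C5 and O9 across from them. At 3% of the stretch of the path in which the bonds change the electronic energy at B3LYP-D3(BJ)/def2-SVP in the gas phase is 13.3 kcal/mol above the complex of the two partners, with H7-C5 at 1.90 Å (bond order 0.06), H6-O9 at 1.66 Å (0.10), H7-C7 at 1.11 Å (0.89), O6-H6 at 0.98 Å (0.77).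

Next I go to the top of the climb. Where does the transition state lie? The transition state lies at 49% of the stretch of the path in which the bonds change. How high does it stand? The step costs a barrier of 30.8 kcal/mol in electronic energy above the complex of the two partners at B3LYP-D3(BJ)/def2-SVP in the gas phase. Beside it stands a barrier of 35.7 kcal/mol in electronic energy above the complex of the two partners at ωB97M-V/def2-TZVP//B3LYP-D3(BJ)/def2-SVP in the gas phase. How far have the bond changes come at that top? Judged by how far the bond changes have come at the transition state, 50% on average (under 40% early, over 60% late), the transition state is central; the per cent of the stretch says where it lies on the way, which is another measure.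

Now I turn to the former H7 on C5 and the former H6 on O9.

At 100% of the stretch of the path in which the bonds change the electronic energy at B3LYP-D3(BJ)/def2-SVP in the gas phase is 14.7 kcal/mol above the complex of the two partners, with H7-C5 at 1.11 Å (bond order 0.84), H6-O9 at 0.98 Å (0.77), H7-C7 at 1.79 Å (0.08), O6-H6 at 1.70 Å (0.09). At 100% of that stretch the path is not yet at its end: the energy there lies 13.0 kcal/mol above the minimum at the product end of the path. The step has a 1.7 kcal/mol reaction energy in electronic energy between the minima at the two ends of the path at B3LYP-D3(BJ)/def2-SVP in the gas phase.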